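In `c1ccc([C:8]#[N+:6][CH2-:4])cc1` a phenyl group sits on C8, N6 carries the positive formal charge, and C4 is a methylene end with the negative formal charge; in `C[C:2]#[C:9]c1ncco1` a methyl group sits on C2, and C9 bears an oxazole ring, attached through the ring carbon that lies between its nitrogen and its oxygen. The product as drawn is `C[C:2]1=[C:9](c2ncco2)[C:8](c2ccccc2)=[N:6][CH2:4]1`. As drawn, from left to right, this step is a 1,3-dipolar cycloaddition of a nitrile ylide to an alkyne. The ylide contributes the chain C8, N6, C4, and the two ends of that chain are the atoms that meet the alkyne. The alkyne contributes C2 and C9, the two carbons of its triple bond. Two bonds form: C8-C9 joins the phenyl-bearing carbon to the oxazole-bearing carbon, and C4-C2 joins the methylene end to the methyl-bearing carbon. The pairing is the one drawn, with C8 on C9 and C4 on C2. The product holds a new five-membered ring closed by these two bonds. In that ring C9-C2, the triple bond of the alkyne, stands as a double bond, and the carbon-nitrogen triple bond of the ylide also stands as a double bond. C4 is the one saturated ring atom, and the product carries no formal charge. Gas phase, electronic energies, barriers from the complex of the two partners; the geometries come from B3LYP-D3(BJ)/def2-SVP. Between B3LYP-D3(BJ)/def2-SVP and B3LYP-D3(BJ)/def2-TZVP this step's barrier moves by -0.1 kcal/mol: from 11.4 kcal/mol to 11.3 kcal/mol. Over 42 steps of the class, computed alike, that change has a median of +0.4 kcal/mol; its middle eight tenths run from -0.2 kcal/mol to +0.6 kcal/mol: this step lies inside that span. The class's median move is small, +0.4 kcal/mol, so it is the allowance that counts; for a next step of this class computed alike, add the class's median to its barrier at B3LYP-D3(BJ)/def2-SVP and allow 0.6 kcal/mol either way for the barrier at B3LYP-D3(BJ)/def2-TZVP: in the class itself that held for eight of ten or more of the steps. With nothing added this step's barriers at B3LYP-D3(BJ)/def2-SVP and at B3LYP-D3(BJ)/def2-TZVP lie 0.1 kcal/mol apart; the sum with the median, 11.8 kcal/mol, is 0.5 kcal/mol off, within the allowance; on this step the median added makes the miss larger, not smaller. The 42 steps counted include this step.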